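In `C[C:4](=N)[CH3:9].N[NH:6]N>>[H]/N=[C:4](/C)[N:6](N)N.[CH4:9]`, the imine carbon C4 carries two methyl groups, one of them the reacting C9, and a double bond to a nitrogen that bears one hydrogen, while the central nitrogen N6 carries two amino groups and the hydrogen H6. A carbon-hydrogen bond forms, a carbon-nitrogen bond forms, a carbon-carbon bond breaks and a hydrogen-nitrogen bond breaks: this step and the other members of its class, steps that start from two molecules, taken from a public data set and computed anew, share this pattern of bonds. In the steps of one class the same bonds change and the same ones share an atom; the members have at most 10 non-hydrogen atoms. The first molecule, `C[C:4]([CH3:9])=N`, is the imine of acetone, and the second, `N[NH:6]N`, is triazane, an open chain of three nitrogens joined by two nitrogen-nitrogen single bonds. Four bonds change among four atoms. C9-C4 breaks, so the methyl group C9 leaves the imine carbon; N6-H6 breaks, so H6 leaves the central nitrogen. C9-H6 forms, and C4-N6 forms. Each of the four reacting atoms belongs to two of the changing bonds, and at the saddle point C4, C9, H6 and N6 form a ring of four atoms. In the product `[H]/N=[C:4](/C)[N:6](N)N`, C4 bears a methyl group, the imine nitrogen and N6, and N6 bears two amino groups beside C4; the second product, `[CH4:9]`, is methane, made up of the methyl group C9 and H6. Electronic energies in the gas phase, barriers from the separated molecules; both levels on geometries from B3LYP-D3(BJ)/def2-SVP. Between B3LYP/def2-SVP and B3LYP-D3(BJ)/def2-SVP this step's barrier moves by -7.3 kcal/mol: from 74.8 kcal/mol to 67.5 kcal/mol. Its class, 90 steps computed alike, has a median of -6.2 kcal/mol for that change, with eight of ten from -7.7 kcal/mol to -4.5 kcal/mol: this step lies inside that span. For a next step of this class computed alike, add the class's median to its barrier at B3LYP/def2-SVP and allow 1.7 kcal/mol either way for the barrier at B3LYP-D3(BJ)/def2-SVP: it held in eight of ten or more of these steps. If nothing is added, this step's barrier at B3LYP/def2-SVP is 7.3 kcal/mol off the one at B3LYP-D3(BJ)/def2-SVP; the sum with the median, 68.6 kcal/mol, is 1.1 kcal/mol off, within the allowance. This step is itself among the 90 steps counted.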